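`O=[C:8]([N:1]=[N+:3]=[N-:9])[C:7]1(c2ccco2)CC1>>[N:9]#[N:3].O=[C:8]=[N:1][C:7]1(c2ccco2)CC1`

`COC[C:7]1([C:8](=O)[N:1]=[N+:3]=[N-:9])CC1>>COC[C:7]1([N:1]=[C:8]=O)CC1.[N:3]#[N:9]`

Each of the two reactions drawn here, read from left to right, is a Curtius rearrangement.

What stays the same in the 2-furyl member and the methoxymethyl member is the working end: a cyclopropane ring with an acyl azide on it. C7 is the ring carbon that bears the acyl azide. C8 is the carbonyl carbon, and its oxygen stays on it throughout. From C8 runs the azide chain N1, N3, N9. The bond changes are the same in both members. C7-N1 forms, C7-C8 breaks and N1-N3 breaks, so the ring carbon ends up bound to nitrogen where it was bound to carbon. C8-N1 rises to a double bond and N3-N9 to a triple bond. N3 and N9 come off as a molecule of nitrogen. The other product is a cyclopropyl isocyanate, in which C7 carries the chain of N1, C8 and oxygen. The cyclopropane ring stays closed.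

The one group that is changed is the other substituent on C7. In the 2-furyl member it is a furan ring, five atoms with one oxygen, attached through the ring carbon next to that oxygen. In the methoxymethyl member it is a methylene carbon carrying a methoxy group. In both, the group sits directly on C7, an atom that gains one bond and loses one, and it stays there in the product.

The energies in both media rest on the geometries optimised in the gas phase; the two barriers have the same kind of zero: the reactant at its lowest located minimum; all barriers here are electronic energies from one level, B3LYP-D3(BJ)/def2-SVP; no lower barrier is named where the two lie within 1.0 kcal/mol.

In the gas phase one finds a barrier of 38.7 kcal/mol for the 2-furyl member and of 41.2 kcal/mol for the methoxymethyl member; the gap is 2.5 kcal/mol, and the lower barrier is the 2-furyl member's.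

The barriers in a conductor-like polarizable continuum model of acetonitrile are 36.9 kcal/mol for the 2-furyl member and 38.8 kcal/mol for the methoxymethyl member: the two lie 1.9 kcal/mol apart, and the 2-furyl member has the lower barrier.

Going from the gas phase to the conductor-like model of acetonitrile, the barrier of the 2-furyl member moves by -1.8 kcal/mol, that of the methoxymethyl member by -2.4 kcal/mol; taken as the methoxymethyl member's barrier less the 2-furyl member's, the gap is +2.5 kcal/mol in the gas phase and +1.9 kcal/mol in the conductor-like model of acetonitrile, a move of 0.6 kcal/mol.

Across 238 counted pairs of 183 reactions in this class, the same change of medium moves a barrier by 1.4 kcal/mol in the median and a pair's gap by 0.3 kcal/mol, sizes without sign; eight of ten gaps move by 0.7 kcal/mol or less; 100 of the pairs have a gap that is called in the gas phase: in the conductor-like model of acetonitrile the order is kept in 85 of these, turned round in none and too close to call in 15; this pair is one of those counted.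

If a further pair of this class is in question, the gap in the gas phase stands for the gap in the conductor-like model of acetonitrile, give or take 0.7 kcal/mol in eight cases of ten; the barriers themselves move at least twice as far: 1.4 kcal/mol in the median against 0.3 kcal/mol; these numbers are on the change of medium alone, not on how true the continuum model is.

With 0.6 kcal/mol, the move of this pair's gap lies within the allowance of 0.7 kcal/mol; the order of the two holds, with the 2-furyl member the lower in the gas phase as in the conductor-like model of acetonitrile.

How often such an estimate holds was counted on some computed cases of the class; for further cases it may hold less often.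

B3LYP-D3(BJ)/def2-SVP puts the gas-phase barriers too high: on the same geometries ωB97M-V/def2-TZVP gives 31.2 kcal/mol for the 2-furyl member and 32.3 kcal/mol for the methoxymethyl member. In acetonitrile, by the same solvent shifts as above, they become 29.4 kcal/mol for the 2-furyl member and 29.9 kcal/mol for the methoxymethyl member, so there the two barriers are too close to rank.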